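`COC(=O)[C:8]1=[C:9](C(F)(F)F)[O:3][C:2](=[O:4])[C:1]1=[O:5]`

What goes along with the barrier when this ring loses carbon monoxide and only the group on C8 changes?

I start with the methoxycarbonyl member, `COC(=O)[C:8]1=[C:9](C(F)(F)F)[O:3][C:2](=[O:4])[C:1]1=[O:5]`. The ring has five atoms: C1, C2, O3, C9 and C8. C2 carries O4 and C1 carries O5. C8 is double-bonded to C9, and C9 holds a trifluoromethyl group. The whole step is `COC(=O)[C:8]1=[C:9](C(F)(F)F)[O:3][C:2](=[O:4])[C:1]1=[O:5]>>COC(=O)[C:8]([C:9](C(F)(F)F)=[O:3])=[C:1]=[O:5].[C-:2]#[O+:4]`.

I read the bonds off that drawing. O3-C2 breaks. C2-C1 breaks. C2 leaves with O4 as carbon monoxide, `[C-:2]#[O+:4]`, and C2-O4 ends as its triple bond. O3-C9 rises to a double bond. C1-C8 rises to a double bond. C8-C9 drops to a single bond. The ring is gone, and an open chain remains, `COC(=O)C(=C=O)C(=O)C(F)(F)F`. All nine members share this change of the ring atoms.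

Now the difference. The group stands on C8, and C8 is bonded to C1, one end of a breaking bond. I sort the members by the atom bonded to C8. Three attach through a carbonyl carbon: methoxycarbonyl, trifluoroacetyl and propanoyl. Beyond that carbonyl they hold a methoxy oxygen, a trifluoromethyl group and an ethyl chain. Two attach through a saturated carbon: tert-butyl, `CC(C)(C)[C:8]1=[C:9](C(F)(F)F)[O:3][C:2](=[O:4])[C:1]1=[O:5]`, and ethyl, `CC[C:8]1=[C:9](C(F)(F)F)[O:3][C:2](=[O:4])[C:1]1=[O:5]`. Trimethylsilyl, `C[Si](C)(C)[C:8]1=[C:9](C(F)(F)F)[O:3][C:2](=[O:4])[C:1]1=O`, attaches through silicon. Nitro, `[O:4]=[C:2]1[O:3][C:9](C(F)(F)F)=[C:8]([N+](=O)[O-])[C:1]1=[O:5]`, attaches through a nitrogen with a formal positive charge. Fluoro, `[O:4]=[C:2]1[O:3][C:9](C(F)(F)F)=[C:8](F)[C:1]1=[O:5]`, and chloro, `[O:4]=[C:2]1[O:3][C:9](C(F)(F)F)=[C:8](Cl)[C:1]1=[O:5]`, put a halogen straight on C8.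

How high is each climb? Do the barriers sort by these groups? I need energies now, so I fix what they mean. Unless something else is named, an energy here is an electronic energy at ωB97M-V/def2-TZVP on geometries from B3LYP-D3(BJ)/def2-SVP in the gas phase, and a barrier is counted from the reactant at its lowest located minimum.

I take the members in pairs where I can. In the calculation, the barrier in electronic energy above the reactant at its lowest located minimum at ωB97M-V/def2-TZVP//B3LYP-D3(BJ)/def2-SVP in the gas phase for the tert-butyl member, 33.5 kcal/mol, is higher than that for the methoxycarbonyl member, 23.6 kcal/mol. Silicon on C8 comes out with a barrier of 25.9 kcal/mol in electronic energy above the reactant at its lowest located minimum at ωB97M-V/def2-TZVP//B3LYP-D3(BJ)/def2-SVP in the gas phase for the trimethylsilyl member. Nitrogen and a carbonyl carbon stand side by side next: the barrier in electronic energy above the reactant at its lowest located minimum at ωB97M-V/def2-TZVP//B3LYP-D3(BJ)/def2-SVP in the gas phase for the nitro member, 22.1 kcal/mol, and that for the trifluoroacetyl member, 22.7 kcal/mol, are about the same. Then the barrier in electronic energy above the reactant at its lowest located minimum at ωB97M-V/def2-TZVP//B3LYP-D3(BJ)/def2-SVP in the gas phase for the ethyl member, 28.5 kcal/mol, and that for the fluoro member, 28.1 kcal/mol, are about the same. Computed for the remaining pair, the barrier in electronic energy above the reactant at its lowest located minimum at ωB97M-V/def2-TZVP//B3LYP-D3(BJ)/def2-SVP in the gas phase for the chloro member, 27.5 kcal/mol, is higher than that for the propanoyl member, 25.6 kcal/mol. All nine span a range of 11.4 kcal/mol between the lowest and the highest value of the barrier in electronic energy above the reactant at its lowest located minimum at ωB97M-V/def2-TZVP//B3LYP-D3(BJ)/def2-SVP in the gas phase in the series.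

I have the climbs. Now I turn to the energy of the whole step, one quantity at a time. For the three with a carbonyl carbon on C8, I begin with a reaction energy for the methoxycarbonyl member of 6.1 kcal/mol in electronic energy between the separate, relaxed molecules of the two sides at ωB97M-V/def2-TZVP//B3LYP-D3(BJ)/def2-SVP in the gas phase. Next stands a reaction energy for the trifluoroacetyl member of 6.3 kcal/mol in electronic energy between the separate, relaxed molecules of the two sides at ωB97M-V/def2-TZVP//B3LYP-D3(BJ)/def2-SVP in the gas phase. Then comes a reaction energy for the propanoyl member of 4.6 kcal/mol in electronic energy between the separate, relaxed molecules of the two sides at ωB97M-V/def2-TZVP//B3LYP-D3(BJ)/def2-SVP in the gas phase. The two with a saturated carbon are next, and I get a reaction energy for the tert-butyl member of 7.4 kcal/mol in electronic energy between the separate, relaxed molecules of the two sides at ωB97M-V/def2-TZVP//B3LYP-D3(BJ)/def2-SVP in the gas phase. Beside it stands a reaction energy for the ethyl member of 11.7 kcal/mol in electronic energy between the separate, relaxed molecules of the two sides at ωB97M-V/def2-TZVP//B3LYP-D3(BJ)/def2-SVP in the gas phase. Silicon on C8 brings a reaction energy for the trimethylsilyl member of 3.1 kcal/mol in electronic energy between the separate, relaxed molecules of the two sides at ωB97M-V/def2-TZVP//B3LYP-D3(BJ)/def2-SVP in the gas phase. Nitrogen on C8 brings a reaction energy for the nitro member of 6.5 kcal/mol in electronic energy between the separate, relaxed molecules of the two sides at ωB97M-V/def2-TZVP//B3LYP-D3(BJ)/def2-SVP in the gas phase. With fluorine on C8 I have a reaction energy for the fluoro member of 18.0 kcal/mol in electronic energy between the separate, relaxed molecules of the two sides at ωB97M-V/def2-TZVP//B3LYP-D3(BJ)/def2-SVP in the gas phase. With chlorine on C8 I have a reaction energy for the chloro member of 13.7 kcal/mol in electronic energy between the separate, relaxed molecules of the two sides at ωB97M-V/def2-TZVP//B3LYP-D3(BJ)/def2-SVP in the gas phase.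

Does the reaction energy go along with the barrier here?

Among the nine members, in nineteen of the twenty-eight pairs that differ in both, the lower barrier in electronic energy above the reactant at its lowest located minimum at ωB97M-V/def2-TZVP//B3LYP-D3(BJ)/def2-SVP in the gas phase goes with the lower reaction energy between the separate, relaxed molecules of the two sides, in the other nine with the higher: the two do not go one way together; in two further pairs the barrier differs though the reaction energy does not.

Now I turn to C8 itself. The bond orders are of Wiberg's kind, in the IAO basis and the charges are IAO charges, at B3LYP-D3(BJ)/def2-SVP. I line up the nine members by the charge on that atom. In rising order of the charge on C8 at the reactant end of the path: the trimethylsilyl member, -0.37 e; the trifluoroacetyl member, -0.18 e, and the propanoyl member, -0.17 e, and the methoxycarbonyl member, -0.16 e, about the same; the chloro member, -0.13 e; the ethyl member, -0.08 e, and the nitro member, -0.08 e, and the tert-butyl member, -0.08 e, about the same; the fluoro member, 0.20 e. Against those charges I set the barriers. Across the series the barrier in electronic energy above the reactant at its lowest located minimum at ωB97M-V/def2-TZVP//B3LYP-D3(BJ)/def2-SVP in the gas phase shows no usable straight-line relation with the charge on C8 at the reactant end of the path.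

Next I go to the transition state. Where on the path does it stand? The transition state is late in all nine members. How long are the two breaking bonds there? I take the members group by group. The optimised structures show O3-C2 at 2.09 Å and C2-C1 at 2.04 Å at the transition state of the methoxycarbonyl member, O3-C2 at 2.13 Å and C2-C1 at 2.06 Å at the transition state of the trifluoroacetyl member and O3-C2 at 2.12 Å and C2-C1 at 2.05 Å at the transition state of the propanoyl member. For the two saturated carbons and silicon I read O3-C2 at 2.10 Å and C2-C1 at 2.06 Å at the transition state of the tert-butyl member, O3-C2 at 2.12 Å and C2-C1 at 2.05 Å at the transition state of the ethyl member and O3-C2 at 2.04 Å and C2-C1 at 2.01 Å at the transition state of the trimethylsilyl member. For nitrogen and the halogens I read O3-C2 at 2.15 Å and C2-C1 at 2.05 Å at the transition state of the nitro member, O3-C2 at 2.22 Å and C2-C1 at 2.08 Å at the transition state of the fluoro member and O3-C2 at 2.17 Å and C2-C1 at 2.06 Å at the transition state of the chloro member.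

Does the O3-C2 distance at the transition state go along with the barrier?

Among the nine members, in eleven of the eighteen pairs that differ in both, the lower barrier in electronic energy above the reactant at its lowest located minimum at ωB97M-V/def2-TZVP//B3LYP-D3(BJ)/def2-SVP in the gas phase goes with the shorter O3-C2 distance at the transition state, in the other seven with the longer: the two do not go one way together; in twelve further pairs the barrier differs though that distance does not.

Now the bond orders, in two of the members. How far has each breaking bond come with silicon on C8? O3-C2 has covered 74% of the way to its product bond order at the transition state of the trimethylsilyl member, and C2-C1 has covered 53% of the way to its product bond order. And with fluorine on C8? O3-C2 has covered 84% of the way to its product bond order at the transition state of the fluoro member, and C2-C1 has covered 60% of the way to its product bond order.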